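`[CH:9]#[N+:4][CH2-:1].COC(OC)[C:3]#[CH:6]>>COC(OC)[C:3]1=[CH:6][CH:9]=[N:4][CH2:1]1`

`[CH:9]#[N+:4][CH2-:1].N#Cc1cccc([C:3]#[CH:6])c1>>N#Cc1cccc([C:3]2=[CH:6][CH:9]=[N:4][CH2:1]2)c1`

One class holds both reactions shown: taken from left to right as drawn, either one is a 1,3-dipolar cycloaddition of a nitrile ylide to an alkyne.

Both members have one and the same nitrile ylide on the left-hand side: C9, which carries one hydrogen, is triply bonded to N4, and N4 is bonded to the methylene carbon C1, with a positive formal charge on N4 and a negative one on C1. Its partner in each member is a terminal alkyne, with C6 as the hydrogen-bearing end of the triple bond and C3 as the substituted end. The right-hand side of each member is a single molecule with a five-membered ring that holds one nitrogen atom. That ring has two bonds absent from the left-hand side, C9-C6 and C1-C3, and no bond between two atoms is gone. The C6-C3 triple bond is a double bond on the right, the carbon-nitrogen triple bond at N4 is a double bond too, and the two formal charges are absent. In the dimethoxymethyl member, C3 bears a carbon with two methoxy groups; in the 3-cyanophenyl member, C3 bears a benzene ring with a cyano group meta to that link. This one group sits directly on C3 on both sides, an atom whose bonds change, and the cyano group lies further off.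

Reaction energies are ranked with their signs, the more negative being the lower, and not ranked at 1.0 kcal/mol or less apart; one definition serves both members: right-hand side less left-hand side, taken between the separate, relaxed molecules of the two sides; neither the kind of energy nor the medium changes: each number is an electronic reaction energy in the gas phase; structures are not part of the comparison: reactants and products are those optimised at B3LYP-D3(BJ)/def2-SVP for both levels.

At B3LYP-D3(BJ)/def2-SVP the reaction energy of the dimethoxymethyl member is -96.6 kcal/mol and that of the 3-cyanophenyl member -93.7 kcal/mol; the two differ by 2.9 kcal/mol, with the dimethoxymethyl member the lower.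

At ωB97M-V/def2-TZVP, -98.6 kcal/mol is computed as the reaction energy of the dimethoxymethyl member, -96.0 kcal/mol as that of the 3-cyanophenyl member: a difference of 2.6 kcal/mol, and the dimethoxymethyl member lies lower.

Run the 3-cyanophenyl member's reaction forwards and the dimethoxymethyl member's backwards, on paper: the energy of that exchange is the 3-cyanophenyl member's reaction energy less the dimethoxymethyl member's.

On going from B3LYP-D3(BJ)/def2-SVP to ωB97M-V/def2-TZVP the reaction energy of the dimethoxymethyl member shifts by -2.0 kcal/mol, the one of the 3-cyanophenyl member by -2.3 kcal/mol; the difference between the two changes by 0.3 kcal/mol, from +2.9 kcal/mol to +2.6 kcal/mol.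

For this class the count runs over 175 pairs, which draw on 187 reactions: a reaction energy shifts by 2.7 kcal/mol in the median, a difference by 0.3 kcal/mol (sizes only); eight in ten differences change by 0.8 kcal/mol at most; a lower member can be named at B3LYP-D3(BJ)/def2-SVP in 99 pairs: at ωB97M-V/def2-TZVP the same member is lower in 86, the other in none, and the call is too close in 13; this pair is part of that count.

Given a further pair from this class, take the difference as it stands at B3LYP-D3(BJ)/def2-SVP and use that value at ωB97M-V/def2-TZVP: eight pairs out of ten stay within 0.8 kcal/mol; of the 99 ranked pairs the ranking survives in 86; single reaction energies are shifted at least twice as much, 2.7 kcal/mol against 0.3 kcal/mol in the median; what is measured is the change of level, not the error of either level.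

This pair: a change of 0.3 kcal/mol in the difference, within the 0.8 kcal/mol that covers eight pairs in ten; the dimethoxymethyl member stays the lower member, at B3LYP-D3(BJ)/def2-SVP and at ωB97M-V/def2-TZVP.

How often such an estimate holds was counted on some computed cases of the class; for further cases it may hold less often.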